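`C[CH2:3][C@H:2]1C[C@H:5]1[CH2:8]O`

Looking at the drawing, a synthetic chemist sees a cyclopropane with an ethyl group on C2 and a hydroxymethyl group on C5: `C[CH2:3][C@H:2]1C[C@H:5]1[CH2:8]O>>C/[CH:3]=[CH:2]/C/[CH:5]=[CH:8]\O.[H][H]`. What changes in this step is this: a hydrogen-hydrogen bond forms, a carbon-carbon bond breaks, two carbon-hydrogen bonds break and two carbon-carbon single bonds become double bonds; the class of this step holds steps that start from one molecule, taken from two public data sets and computed anew, that share one pattern of such changes with it. In the steps of one class the same bonds change and the same ones share an atom; the members have at most 8 non-hydrogen atoms.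

The starting alcohol, `C[CH2:3][C@H:2]1C[C@H:5]1[CH2:8]O`, has three ring carbons: C2, C5 and an unlabelled methylene bonded to both. C2 and C5 each carry one hydrogen of their own as well. C3 is the methylene carbon of the ethyl group; it is bonded to C2 and bears H3, one further hydrogen and the methyl group. C8 is the carbon of the hydroxymethyl group; it is bonded to C5 and bears H8, one further hydrogen and the hydroxyl group. In the step, the ring bond C2-C5 breaks and the cyclopropane opens. C3-H3 and C8-H8 break, and H3-H8 forms, which gives dihydrogen as one product. At the saddle point, H3, C3, C2, C5, C8 and H8 form a ring of six atoms. The other product is the open-chain enol `C/[CH:3]=[CH:2]/C/[CH:5]=[CH:8]\O`. C3-C2 rises to a double bond, drawn trans, and C5-C8 rises to a double bond, drawn cis, with the hydroxyl group on C8.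

In this class one molecule passes through the saddle point; level, geometries and harmonic frequencies: B3LYP-D3(BJ)/def2-SVP, gas phase; both barriers count from the minimum at the reactant end of the path. At absolute zero the vibrations still hold energy, the zero-point energy; its change up to the saddle point corrects the electronic barrier. This step's barrier is 64.3 kcal/mol in electronic energy and 57.8 kcal/mol with zero-point energy: a correction of -6.5 kcal/mol. Four in five of 32 counted steps of the class show a correction from -7.8 kcal/mol to -5.8 kcal/mol, median -7.0 kcal/mol; this step's correction lies inside that range. To estimate a further step of this class, take 7.0 kcal/mol off its electronic barrier and expect to be within 1.2 kcal/mol, as for at least four in five counted steps. What the median correction gives here, 57.3 kcal/mol, misses the computed 57.8 kcal/mol by 0.5 kcal/mol: inside the margin. With the geometries unchanged, a better level, ωB97M-V/def2-TZVP, gives this step an electronic barrier of 72.1 kcal/mol.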